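Let us put the step on the board: `COC(=O)[C:2]#[N+:4][S-:7].C[C:5](C)=[CH:9]OC(F)(F)F>>COC(=O)[C:2]1=[N:4][S:7][C@@H:9](OC(F)(F)F)[C:5]1(C)C`. The forecaster reasoned that C2 should be the electrophilic end of the dipole, and that the ester group should make it more so. It reasoned that S7 should be the soft, nucleophilic end.

The step drawn here, read from left to right, is a 1,3-dipolar cycloaddition of a nitrile sulfide to an alkene. Partner A is `COC(=O)[C:2]#[N+:4][S-:7]`, which bears C2, N4 and S7, and partner B is `C[C:5](C)=[CH:9]OC(F)(F)F`, which bears C5 and C9.

Let us read the drawing slowly. C2 carries the ester group and is triply bonded to N4, and N4 holds S7, with a formal plus on nitrogen and a formal minus on sulfur. On the other molecule C5 carries two methyl groups, and C9 carries one hydrogen and an oxygen that bears the trifluoromethyl group. C2-C5 and S7-C9 are the two new bonds, C2-N4 drops to a double bond, and C5-C9 drops to a single bond. The drawn product has a five-membered ring.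

The forecaster reasoned that the oxygen on C9 should push electron density toward C5. That push would make C5 the nucleophilic carbon and a natural match for C2. The forecaster expected the trifluoromethyl group to pull back some of that donor strength. It expected the two methyl groups on C5 to push the barrier up as well. The forecaster expected the reactive dipole and the ester group to hold the barrier down all the same.

The forecaster expected an early transition state from a reactive dipole and a strongly exothermic step. Both new bonds should still be long there. The forecaster expected the carbon-carbon bond to be the shorter of the two. It reasoned that S7-C9 should lag and stay well beyond its final length.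

Now we turn to the calculation and take the shape of the path. The path runs in one stage. We start at the saddle point with the carbon-carbon contact, where the calculation has C2-C5 at 2.23 Å at the transition state. The forecast of 2.20 Å for C2-C5 was 0.03 Å too short, which counts as a hit.

The sulfur end of the new ring comes next, and the optimised structure has S7-C9 at 2.84 Å. The forecast of 2.60 Å for S7-C9 was 0.24 Å too short. For scale, we write beside these C2-C5 at 1.53 Å at the product end of the path and S7-C9 at 1.84 Å.

How far have the bonds come at that point? By bond order is meant the Wiberg bond order in the IAO basis, by charge the IAO charge, at B3LYP-D3(BJ)/def2-SVP. We find a C2-C5 bond order of 0.29 at the transition state and an S7-C9 bond order of 0.22. C2-C5 has made 30% of its change in bond order, and S7-C9 has made 23% of its change in bond order. The two forming bonds have made 27% of their change in bond order on average. The blind forecast that the transition state would be early holds: the transition state is early.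

Let us look at what passes between the two molecules. Partner A has taken up 0.06 e of charge at the transition state, and partner B has given up 0.06 e of charge at the transition state. Beside that we write the frontier orbitals of the separate partners: the gap from the HOMO of partner B to the LUMO of partner A at B3LYP-D3(BJ)/def2-SVP, 4.4 eV, is smaller than the gap from the HOMO of partner A to the LUMO of partner B at B3LYP-D3(BJ)/def2-SVP, 6.7 eV.

We need energies from here on. Energies are given in electronic energy at M06-2X/def2-TZVP//B3LYP-D3(BJ)/def2-SVP in the gas phase, unless something else is named, and a barrier is counted from the complex of the two partners. The price of reshaping the two partners comes first: the electronic distortion energy of partner A at B3LYP-D3(BJ)/def2-SVP in the gas phase, 17.0 kcal/mol, is larger than that of partner B, 9.1 kcal/mol. Opposite it we write an electronic interaction energy of -19.6 kcal/mol between the two distorted partners at the transition state at B3LYP-D3(BJ)/def2-SVP in the gas phase. For the whole path we note a reaction energy in electronic energy between the minima at the two ends of the path at M06-2X/def2-TZVP//B3LYP-D3(BJ)/def2-SVP in the gas phase that comes to -42.8 kcal/mol.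

What remains is the height of the step. The barrier in electronic energy above the complex of the two partners in the gas phase, always with the saddle point and the minima on both sides as optimised at B3LYP-D3(BJ)/def2-SVP, comes to 17.3 kcal/mol at B3LYP-D3(BJ)/def2-SVP, 17.5 kcal/mol at B3LYP/6-31G(d), 19.4 kcal/mol at M06-2X/6-31G(d), 19.4 kcal/mol at ωB97M-V/def2-TZVP and 20.2 kcal/mol at M06-2X/def2-TZVP. The blind forecast of 11.0 kcal/mol for the barrier in electronic energy above the complex of the two partners at M06-2X/def2-TZVP//B3LYP-D3(BJ)/def2-SVP in the gas phase was 9.2 kcal/mol too low.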